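`CC(=O)O[CH:8]=[CH2:9].O=[N+]([O-])c1cccc([C:2](=[O:10])[O:3][OH:7])c1>>CC(=O)O[C@H:8]1[CH2:9][O:7]1.O=[N+]([O-])c1cccc([C:2]([OH:10])=[O:3])c1`

`FC(F)(F)[CH:8]=[CH2:9].O=[N+]([O-])c1cccc([C:2](=[O:10])[O:3][OH:7])c1>>FC(F)(F)[C@H:8]1[CH2:9][O:7]1.O=[N+]([O-])c1cccc([C:2]([OH:10])=[O:3])c1`

One class holds both reactions shown: taken from left to right as drawn, either one is an epoxidation of an alkene by a peracid (the Prilezhaev reaction).

The single change between the two structures is the group on C8: the acetoxy member has an acetoxy group there, bound through an oxygen atom, and the trifluoromethyl member has a trifluoromethyl group, bound through its carbon. On the left-hand side of each reaction stand two molecules. One is the alkene, with C8 double-bonded to C9 and C9 a methylene end. The other is the peracid, a benzene ring with a nitro group and a carbonyl carbon C2; C2 carries O10 as its double-bonded oxygen and O3 as its single-bonded one, O3 is bonded to O7, and O7 to H7. On the right-hand side stand two molecules as well: an epoxide and a carboxylic acid. The epoxide is a three-membered ring of two carbons and one oxygen. In both members three bonds are new on the right: C9-O7 and C8-O7, which close that ring on O7, and H7-O10, which makes O10 the hydroxyl oxygen of the acid. Two bonds are gone: O7-H7 and O7-O3. C9-C8 drops to a single bond, O3-C2 rises to a double bond, and C2-O10 drops to a single bond. The changed group sits on C8 on both sides: on the left on a carbon of the double bond, on the right on a ring carbon of the epoxide. In each member it stands directly on an atom whose bonds change.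

Both reaction energies are defined alike: the difference between the separate, relaxed molecules of the two sides, with the left-hand side subtracted; a difference of 1.0 kcal/mol or less is too close to call; above that, the lower reaction energy is the more negative or less positive one; at neither level is a structure relaxed again: reactants and products stand as optimised at B3LYP-D3(BJ)/def2-SVP; the reaction energies compared are electronic ones, for the gas phase.

At B3LYP-D3(BJ)/def2-SVP, -49.5 kcal/mol is computed as the reaction energy of the acetoxy member, -48.3 kcal/mol as that of the trifluoromethyl member, so that the acetoxy member lies 1.2 kcal/mol lower.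

Taken at B3LYP-D3(BJ)/def2-TZVP, the reaction energy is -47.2 kcal/mol in the acetoxy member's case and -45.3 kcal/mol in the trifluoromethyl member's: the acetoxy member is lower in reaction energy by 1.9 kcal/mol.

Subtracting the acetoxy member's reaction energy from the trifluoromethyl member's gives the energy of a formal exchange: the trifluoromethyl member's reaction forwards, the acetoxy member's backwards.

Between B3LYP-D3(BJ)/def2-SVP and B3LYP-D3(BJ)/def2-TZVP the shifts in reaction energy are +2.3 kcal/mol for the acetoxy member, +3.0 kcal/mol for the trifluoromethyl member; the difference reads +1.2 kcal/mol at B3LYP-D3(BJ)/def2-SVP and +1.9 kcal/mol at B3LYP-D3(BJ)/def2-TZVP and so changes by 0.7 kcal/mol.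

For 570 pairs from 412 reactions of the class, a pair's difference changes by a median of 0.2 kcal/mol, against 2.9 kcal/mol for a reaction energy alone, both as sizes; in eight pairs out of ten the change is 0.5 kcal/mol or less; for the 314 pairs that can be ranked at B3LYP-D3(BJ)/def2-SVP, the ranking at B3LYP-D3(BJ)/def2-TZVP is the same in 302, reversed in none and too close to call in 12; that count includes this pair.

Given a further pair from this class, the difference at B3LYP-D3(BJ)/def2-TZVP can be put equal to the one at B3LYP-D3(BJ)/def2-SVP, a rule that is off by 0.5 kcal/mol or less eight times out of ten; in 302 of the 314 ranked pairs the lower member stays the same; the 0.2 kcal/mol of a difference compares with 2.9 kcal/mol for a reaction energy on its own: at least double; the accuracy of either level is not what these counts test.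

Carried over unchanged, this pair's difference would be off by 0.7 kcal/mol, outside the 0.5 kcal/mol allowed; and the acetoxy member keeps the lower reaction energy from B3LYP-D3(BJ)/def2-SVP to B3LYP-D3(BJ)/def2-TZVP.

How often such an estimate holds was counted on some computed cases of the class; for further cases it may hold less often.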